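The first thing the forecaster thought on seeing the structures was that here stood a bridged compound: two bridgehead carbons spanned by a two-carbon bridge and by two azo bridges. The step as drawn is `COC(=O)C[C@:4]12[C@@H](C)C[C@H:1]([N:2]=[N:6]1)[N:9]=[N:7]2>>COC(=O)C[C:4]1=[N:6][N:2]=[CH:1]C[C@@H]1C.[N:9]#[N:7]`. The step drawn here, read from left to right, is a retro-Diels-Alder loss of dinitrogen from the bridged adduct of an azine and an alkene or allene.

Read off the drawing, C4 is the bridgehead that carries the side chain with the methyl ester, and its neighbour in the carbon bridge carries a methyl group. C1 is the other bridgehead, and it carries a hydrogen. Each azo bridge runs from C1 to C4: one through N2 and N6, the other through N9 and N7. The bonds that break are C4-N7 and N9-C1, and the pair N7 and N9 leaves as dinitrogen, `N#N`. C4-N6 and C1-N2 rise to double bonds, and N2-N6 drops to a single bond. What remains is `COC(=O)CC1=NN=CC[C@@H]1C`, a six-membered ring.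

The forecaster reasoned that opening the bicyclic frame and forming a very stable diatomic would release a great deal of energy. The new conjugated ring with its two carbon-nitrogen double bonds should add to that. Such a driving force should keep the barrier low. The forecaster guessed a figure for it. Because the step should give off so much energy, the forecaster expected an early transition state. Both breaking bonds should then be stretched only part of the way toward cleavage. The forecaster judged the two bonds to be unequal. It reasoned that the bond from the quaternary bridgehead C4 to N7 would be the more weakened. An extra alkyl group on C4 should also stabilise the new carbon-nitrogen double bond there. The hydrogen-bearing C1 should lag slightly in its bond to N9. The forecaster expected C4-N7 to be stretched further than N9-C1 at the transition state, and it guessed a length for each.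

Now to the energies. The setting, unless another is named: enthalpy, ωB97M-V/def2-TZVP//B3LYP-D3(BJ)/def2-SVP, the gas phase, with a barrier measured from the reactant at its lowest located minimum. Across the whole step, the calculation gives a -38.4 kcal/mol reaction energy in enthalpy between the separate, relaxed molecules of the two sides at ωB97M-V/def2-TZVP//B3LYP-D3(BJ)/def2-SVP in the gas phase. The climb itself comes out as an 11.4 kcal/mol barrier in enthalpy above the reactant at its lowest located minimum at ωB97M-V/def2-TZVP//B3LYP-D3(BJ)/def2-SVP in the gas phase. The blind forecast of 14.0 kcal/mol for the barrier in enthalpy above the reactant at its lowest located minimum at ωB97M-V/def2-TZVP//B3LYP-D3(BJ)/def2-SVP in the gas phase proved 2.6 kcal/mol too high. The structure at the top of that climb has a single imaginary frequency of 526i cm-1.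

On to the geometry. At the bridgehead with the ester side chain, the path runs from C4-N7 at 1.48 Å at the reactant end of the path to C4-N7 at 1.83 Å at the transition state. The forecast of 2.10 Å for C4-N7 proved 0.27 Å too long. The bridgehead carrying the hydrogen has N9-C1 at 1.47 Å at the reactant end of the path, then N9-C1 at 1.81 Å at the transition state. The forecast of 2.00 Å for N9-C1 proved 0.19 Å too long. C4-N7 at the transition state, 1.83 Å, and N9-C1, 1.81 Å, are about the same.

Lengths are one measure and the electrons are another. Bond orders are Wiberg bond orders in the IAO basis and charges are IAO charges, at B3LYP-D3(BJ)/def2-SVP. The two breaking bonds come out as C4-N7 with a bond order of 0.55 at the transition state and N9-C1 with a bond order of 0.56. The ring that stays has C4-N6 with a bond order of 1.26, C1-N2 with a bond order of 1.28 and N2-N6 with a bond order of 1.54. The departing pair of nitrogens has N7-N9 with a bond order of 2.35.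

How the stretching is shared shows in the motion that carries the structure across the top. Of the stretching of the two breaking bonds in the imaginary mode, C4-N7 makes up 44%, and of the stretching of the two breaking bonds in the imaginary mode, N9-C1 makes up 56%. The path has a single stage, and along the path C4-N7 and N9-C1 change together.

How far each bond has come is the last thing to read. C4-N7 has made 44% of its change in bond order at the transition state, and N9-C1 has made 42% of its change in bond order. On average the two breaking bonds stand at 43% of their change in bond order. As to where that places the structure between the two ends of the path, the blind forecast that the transition state would be early does not hold: the saddle point is central.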